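`[CH:9]#[N+:4][O-:6].COC[C:2](C(=O)OC)=[CH2:1]>>COC[C@@:2]1(C(=O)OC)[O:6][N:4]=[CH:9][CH2:1]1`

`Br[C:9]#[N+:4][O-:6].COC[C:2](C(=O)OC)=[CH2:1]>>COC[C@@:2]1(C(=O)OC)[O:6][N:4]=[C:9](Br)[CH2:1]1`

The two reactions drawn here belong to one class: read from left to right, each is a 1,3-dipolar cycloaddition of a nitrile oxide to an alkene.

Both reactions share one alkene and one set of bond changes. The alkene has a terminal methylene carbon, C1, joined by a double bond to C2, and C2 bears a methoxymethyl group and a methyl ester group. The other molecule in each reaction is a nitrile oxide, a chain of C9, N4 and O6, drawn with a triple bond C9-N4, a positive formal charge on N4 and a negative formal charge on O6. In the hydrogen member and the bromo member alike, two bonds form, C9-C1 and O6-C2, and none breaks. C1-C2 drops to a single bond, and C9-N4 drops from a triple to a double bond. The one group that differs stands on C9: the hydrogen member has a hydrogen atom there, the bromo member a bromine atom. C9 is itself a reacting atom, one end of the new bond C9-C1, and the group is bonded directly to it. Each product is a five-membered ring that runs O6, N4, C9, C1, C2 and back to O6. In it C1 is a methylene carbon, C2 is drawn with one fixed configuration, and C9 keeps its hydrogen atom in the hydrogen member's product and its bromine atom in the bromo member's.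

Electronic energy and the level B3LYP-D3(BJ)/def2-SVP hold for every barrier here; the geometries come from the gas phase for both media; at 1.0 kcal/mol or less a gap counts as too close to call; for either member a barrier is the height above the separated molecules.

In the gas phase the barrier is 7.3 kcal/mol for the hydrogen member and 3.4 kcal/mol for the bromo member, a gap of 3.9 kcal/mol with the bromo member as the lower.

For the hydrogen member the barrier in a conductor-like polarizable continuum model of toluene is 7.6 kcal/mol, for the bromo member it is 3.9 kcal/mol; the gap is 3.7 kcal/mol, and the lower barrier is the bromo member's.

Going from the gas phase to the conductor-like model of toluene, the barrier of the hydrogen member moves by +0.3 kcal/mol, that of the bromo member by +0.5 kcal/mol; with its sign, as the bromo member's barrier less the hydrogen member's, the gap reads -3.9 kcal/mol and then -3.7 kcal/mol: a move of 0.2 kcal/mol.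

For the 781 pairs counted in this class, which 884 reactions make up, by size, the median move is 0.9 kcal/mol for a barrier and 0.2 kcal/mol for a gap, and eight gaps of ten move by 0.4 kcal/mol or less; of the 445 pairs whose gap is called in the gas phase, the order is kept in the conductor-like model of toluene by 420, turned round by none and too close to call for 25; this pair is among those counted.

With a further pair of the class in view, the gap in the gas phase stands for the gap in the conductor-like model of toluene, give or take 0.4 kcal/mol in eight cases of ten; a barrier by itself moves by 0.9 kcal/mol in the median, at least twice as far as a gap (0.2 kcal/mol); the 0.4 kcal/mol comes from the spread of the gaps' moves and holds nothing of the error of the continuum model.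

With 0.2 kcal/mol, the move of this pair's gap lies within the 0.4 kcal/mol that eight of ten keep; the order of the two holds, with the bromo member the lower in the gas phase as in the conductor-like model of toluene.

How often such an estimate holds was counted on some computed cases of the class; for further cases it may hold less often.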